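In `C/[N:4]=[N+:9](\C)[N-:7]C(=O)C(F)(F)F.C[C:8]#[C:5]C>>C[N:4]1[N:9](C)[N:7](C(=O)C(F)(F)F)[C:5](C)=[C:8]1C`, two bonds have to be made, N4-C8 and N7-C5, and none of the drawn bonds has to be broken. As drawn, from left to right, this step is a 1,3-dipolar cycloaddition of an azimine to an alkyne.

The partner `C/[N:4]=[N+:9](\C)[N-:7]C(=O)C(F)(F)F` is an open chain of three nitrogen atoms, N4, N9 and N7. N4 is an end of this chain: it carries a methyl group and is drawn with a double bond to N9. N9 is the middle atom, and it carries another methyl group and the formal positive charge. N7 is the other end: it bears the formal negative charge and a trifluoroacetyl group, whose carbonyl carbon is bonded to N7 and in turn carries a trifluoromethyl group. The two formal charges cancel, and the molecule as a whole is neutral. The partner `C[C:8]#[C:5]C` is an alkyne with the triple bond C8-C5 and one methyl group on each of C8 and C5. Its two ends carry the same group, and the labels tell them apart by the new bond that each receives: C8 is the carbon that takes up N4, and C5 is the carbon that takes up N7. N9 receives no new partner. The double bond N4-N9 drops to a single bond, and the triple bond C8-C5 drops to a double bond. New in `C[C:8]1=[C:5](C)[N:7](C(=O)C(F)(F)F)[N:9](C)[N:4]1C` is a ring of five atoms, closed by N4-C8 and N7-C5, with its three nitrogen atoms in a row. Each of these nitrogen atoms now has three single bonds, and the drawn structure carries neutral atoms throughout.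

In this class two molecules meet at the saddle point; level, geometries and harmonic frequencies: B3LYP-D3(BJ)/def2-SVP, gas phase; both barriers count from the separated molecules. The energy that vibrations keep at absolute zero, the zero-point energy, differs between starting point and saddle point: that difference is added. 7.5 kcal/mol in electronic energy, 8.9 kcal/mol with zero-point energy: a correction of +1.4 kcal/mol. 338 reactions counted for the class: a median correction of +1.0 kcal/mol, four in five between +0.7 kcal/mol and +1.3 kcal/mol. Among these reactions a correction of +1.0 kcal/mol brought the electronic barrier to the one with zero-point energy, within a margin of 0.3 kcal/mol, in at least four cases in five. Here: 8.5 kcal/mol by the sum, 8.9 kcal/mol by the calculation: 0.4 kcal/mol apart, outside the margin.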